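`CC(C)/[CH:5]=[S+:1]/[O-:8].C/[CH:9]=[CH:2]\OC(F)(F)F>>CC(C)[C@@H:5]1[S:1][O:8][C@@H:9](C)[C@H:2]1OC(F)(F)F`

`CC(C)/[CH:5]=[S+:1]/[O-:8].C/[CH:9]=[CH:2]\C(F)(F)F>>CC(C)[C@@H:5]1[S:1][O:8][C@@H:9](C)[C@H:2]1C(F)(F)F`

One class holds both reactions shown: taken from left to right as drawn, either one is a 1,3-dipolar cycloaddition of a sulfine (a thiocarbonyl oxide) to an alkene.

The left-hand side of the trifluoromethoxy member and of the trifluoromethyl member holds the same sulfine: C5 carries an isopropyl group and is doubly bonded to S1, and S1 carries O8, with the formal positive charge on S1 and the formal negative charge on O8. Beside it stands an alkene with the double bond C2-C9 and a methyl group on C9. The right-hand side of each member is one neutral molecule, a five-membered ring of C5, S1, O8, C9 and C2. Two new bonds close this ring: C5-C2 and O8-C9. C5-S1 drops to a single bond, and C2-C9 drops to a single bond. Every pair of atoms bonded on the left-hand side is still bonded on the right-hand side. The one group that is changed stands on C2: in the trifluoromethoxy member it is a trifluoromethoxy group, joined to C2 through its oxygen, and in the trifluoromethyl member a trifluoromethyl group, joined to C2 through its carbon. On the left-hand side, C2 is an alkene carbon. On the right-hand side, C2 is a ring carbon bonded to C5 and C9. On both sides, then, the group sits directly on an atom whose bonds change.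

Right-hand side less left-hand side, taken between the separate, relaxed molecules of the two sides: that is either member's reaction energy; the four reaction energies are electronic energies, computed at B3LYP-D3(BJ)/def2-SVP; the same structures, those optimised in the gas phase, are used in both media; two reaction energies within 1.0 kcal/mol of each other are too close to call; otherwise the more negative one is named as the lower.

For the reaction energy in the gas phase the calculation returns -45.5 kcal/mol for the trifluoromethoxy member and -48.2 kcal/mol for the trifluoromethyl member; the two differ by 2.7 kcal/mol, with the trifluoromethyl member the lower.

In a conductor-like polarizable continuum model of toluene the reaction energy of the trifluoromethoxy member is -43.7 kcal/mol and that of the trifluoromethyl member -46.1 kcal/mol; the trifluoromethyl member's reaction energy is the lower of the two, by 2.4 kcal/mol.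

Subtracting the trifluoromethoxy member's reaction energy from the trifluoromethyl member's gives the energy of a formal exchange: the trifluoromethyl member's reaction forwards, the trifluoromethoxy member's backwards.

On going from the gas phase to the conductor-like model of toluene the reaction energy of the trifluoromethoxy member shifts by +1.8 kcal/mol, the one of the trifluoromethyl member by +2.1 kcal/mol: the difference goes from -2.7 kcal/mol to -2.4 kcal/mol, a change of 0.3 kcal/mol.

In this class, where 480 pairs of 376 reactions are counted, this change of medium shifts a reaction energy by 1.8 kcal/mol and the difference within a pair by 0.3 kcal/mol, median sizes; in eight pairs out of ten the difference changes by at most 0.5 kcal/mol; a lower member can be named in the gas phase in 374 pairs: in the conductor-like model of toluene the same member is lower in 364, the other in none, and the call is too close in 10; that count includes this pair.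

On a further pair from this class, take the difference as it stands in the gas phase and use that value in the conductor-like model of toluene: eight pairs out of ten stay within 0.5 kcal/mol; in 364 of the 374 ranked pairs the lower member stays the same; single reaction energies are shifted at least twice as much, 1.8 kcal/mol against 0.3 kcal/mol in the median; the counts compare one setting with the other and give no verdict on the continuum model.

The rule, applied to this pair, misses by 0.3 kcal/mol, within the 0.5 kcal/mol allowed; in the gas phase as in the conductor-like model of toluene, the lower reaction energy belongs to the trifluoromethyl member.

How often such an estimate holds was counted on some computed cases of the class; for further cases it may hold less often.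

The def2-SVP basis is too small for the bonds of oxidised sulfur. On the same geometries the more reliable ωB97M-V/def2-TZVP gives gas-phase reaction energies of -36.3 kcal/mol for the trifluoromethoxy member and -38.2 kcal/mol for the trifluoromethyl member.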